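Start with the groups as drawn. In `CC(=O)[CH:3]=[N+:4]=[N-:9]` the carbon C3 carries one hydrogen and an acetyl group, and it is double-bonded to N4, which is double-bonded in turn to the terminal N9. N4 has a formal plus charge, N9 a formal minus charge, and the molecule as a whole is neutral. The carbonyl carbon of the acetyl group is attached directly to C3, so the ketone sits right next to a reacting atom.

In `C[C:5](CO)=[CH2:7]` the carbon-carbon double bond runs between C5 and C7. C7 is a bare methylene end with two hydrogens. C5 has no hydrogen and carries a methyl group and a hydroxymethyl group, so this molecule is an alcohol whose hydroxyl oxygen stands two bonds away from C5.

The whole change, with labels on the reacting atoms: `CC(=O)[CH:3]=[N+:4]=[N-:9].C[C:5](CO)=[CH2:7]>>CC(=O)[C@H:3]1[N:4]=[N:9][CH2:7][C@@:5]1(C)CO`. Two bonds form in this step: C3-C5 joins the carbon of the three-atom chain to the carbon with the methyl and hydroxymethyl groups, and N9-C7 joins the terminal nitrogen to the methylene end. C3-N4 drops to a single bond, and C5-C7 drops to a single bond.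

The product `CC(=O)[C@H:3]1[N:4]=[N:9][CH2:7][C@@:5]1(C)CO` holds a five-membered ring. Going round it, the atoms are C3, N4, N9, C7, C5 and back to C3. N4 and N9 are joined by a double bond in this ring, and both carry no formal charge. The acetyl group and the hydrogen stay on C3, with the acetyl group outside the ring. The methyl and hydroxymethyl groups stay on C5, which is now a ring carbon bonded to four carbons. C7 is a ring methylene between C5 and N9. The hydroxyl group stays intact on its side chain. C3 and C5 are neighbouring stereocentres, each drawn with a defined configuration.

55 reactions that we have computed ourselves make up a card of this reaction's class: each, as drawn, a 1,3-dipolar cycloaddition of a diazo compound to an alkene, each with a path that joins its two ends; all of them are computed here along the path that bonds the substituted carbon of the alkene to the carbon end of the dipole, pair a diazo compound with a 1,1-disubstituted alkene, and vary in the group on the diazo carbon and in the second group on the carbon that bears a methyl group. A barrier counts from the separated molecules; all energies are electronic, at ωB97M-V/def2-TZVP//B3LYP-D3(BJ)/def2-SVP in the gas phase. The card's barriers have a median of 18.8 kcal/mol; eight of ten lie between 13.5 kcal/mol and 24.3 kcal/mol. As an estimate for a member left out, the median of the others has a mean absolute error of 3.3 kcal/mol; for 47% of the members it lies within two kcal/mol. Left out in its turn, this reaction is given 18.7 kcal/mol. The calculation gives a barrier of 19.6 kcal/mol. Among the card's barriers this one lies inside the span that holds eight of ten. The estimate missed by 0.9 kcal/mol, too low; that is smaller than the card's mean error of 3.3 kcal/mol. At the saddle point, for C3-C5 the card's middle eight tenths run from 2.23 Å to 2.31 Å, the card's estimate is 2.27 Å, the calculated length 2.29 Å; for N9-C7 the card's middle eight tenths run from 2.04 Å to 2.27 Å, the card's estimate is 2.12 Å, the calculated length 2.14 Å. Judged by how far the bond changes have come, the transition state is early.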